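Start with what stands at the reacting atoms, in the reaction as drawn: `[CH:5]#[N+:6][NH-:4].CC(C)(C)OC(=O)[CH:1]=[CH2:8]>>CC(C)(C)OC(=O)[C@H:1]1[CH:5]=[N:6][NH:4][CH2:8]1`. As drawn, from left to right, this step is a 1,3-dipolar cycloaddition of a nitrile imine to an alkene. One partner, `[CH:5]#[N+:6][NH-:4]`, is a chain of three atoms, C5, N6 and N4, and it carries no substituent at all: C5 bears one hydrogen, N4 bears one hydrogen, and N6 bears none. The drawing puts a formal plus charge on N6 and a formal minus charge on N4. C5 is tied to N6 by a triple bond, and N6 is tied to N4 by a single bond. The other partner, `CC(C)(C)OC(=O)[CH:1]=[CH2:8]`, is tert-butyl acrylate. Its double bond runs between C1 and C8. C1 bears one hydrogen and the ester group, which is joined to it through the carbonyl carbon, and the tert-butyl group stands on the ester oxygen. C8 is a bare methylene end with two hydrogens. Two bonds form between the partners: C5-C1 and N4-C8. The carbon end of the three-atom chain meets the alkene carbon that carries the ester, and the nitrogen end meets the methylene end. C1-C8 drops to a single bond. C5-N6, a triple bond in the drawn reactant, stands as a double bond in the product. What is new in the product, `CC(C)(C)OC(=O)[C@H:1]1[CH:5]=[N:6][NH:4][CH2:8]1`, is a five-membered ring of C1, C5, N6, N4 and C8, with no formal charges left. C1 now bears the ester group and one hydrogen as a stereocentre, drawn as one of its two mirror forms, and N4 bears its hydrogen inside the ring. Both barriers are electronic energies in the gas phase, counted from the complex of the two partners, on geometries from B3LYP-D3(BJ)/def2-SVP. Counted from the separated molecules this step's barrier at M06-2X/def2-TZVP is 4.4 kcal/mol: the two first bind to a complex 5.8 kcal/mol below them, and it is from that complex that the climb to the saddle point starts; so the barriers here count from it. From M06-2X/def2-TZVP to ωB97M-V/def2-TZVP this step's barrier goes from 10.2 kcal/mol to 9.6 kcal/mol: by -0.6 kcal/mol. That move has a median of -1.0 kcal/mol in its class (285 steps computed alike) and runs from -1.4 kcal/mol to -0.5 kcal/mol in eight of ten: this step lies inside that span. A next step of this class computed alike: its barrier at M06-2X/def2-TZVP plus the class's median, give or take 0.5 kcal/mol, is what to expect at ωB97M-V/def2-TZVP: it held in eight of ten or more of these steps. On this step itself 10.2 kcal/mol with the median added gives 9.2 kcal/mol, 0.4 kcal/mol from the 9.6 kcal/mol at ωB97M-V/def2-TZVP: within that allowance; with nothing added the two barriers lie 0.6 kcal/mol apart; this step is one of the 285 steps counted.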